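Which bonds have to be made and broken in `N#C/[CH:5]=[CH:6]/[CH:4]=[CH2:9].C1CC[C:1](=[S:8])CC1>>N#C[C@H:5]1[CH:6]=[CH:4][CH2:9][S:8][C:1]12CCCCC2`?

The step drawn here, read from left to right, is a hetero-Diels-Alder reaction of a diene with a thiocarbonyl compound.

C5-C1 and C9-S8 form; neither atom pair is bonded on the left. No atom pair comes apart. C1-S8 drops to a single bond, as do C5-C6 and C4-C9, and C6-C4 rises to a double bond.

What are the two molecules on the left? One is an open chain of four carbons with a cyano group at one end. The other is cyclohexanethione, a six-membered carbon ring with sulfur doubly bonded to one ring carbon.

What sits at the reacting atoms? C5 carries the cyano group and one hydrogen, and C9 is a methylene end. C1 carries two ring methylene groups, and S8 has no further neighbour.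

What stands on the right? It is one molecule, with two six-membered rings that share a single carbon. That carbon is C1, the spiro centre. The sulfur-bearing ring holds S8 between C1 and C9. C5, next to C1, is a stereocentre, drawn with one configuration.

One set of geometries, optimised at B3LYP-D3(BJ)/def2-SVP, serves both levels; a reaction energy is the difference between the separate, relaxed molecules of the two sides; the energies are electronic, in the gas phase.

The reaction energy of this step is -17.8 kcal/mol at B3LYP/def2-SVP, -30.2 kcal/mol at B3LYP-D3(BJ)/def2-SVP: the reaction energy shifts by -12.4 kcal/mol.

Over 160 counted steps of this class, the shift has a median of -11.5 kcal/mol, eight of ten from -14.2 kcal/mol to -7.9 kcal/mol; this step, one of those counted, lies inside that span.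

As to a further step of the class, take 11.5 kcal/mol off its reaction energy at B3LYP/def2-SVP to estimate the one at B3LYP-D3(BJ)/def2-SVP; 3.6 kcal/mol is the margin, as far as that span reaches from the median; what the margin covers is the shift's spread among the counted steps, not the error of either level.

For this step the rule yields -17.8 kcal/mol less 11.5 kcal/mol, that is -29.3 kcal/mol, where B3LYP-D3(BJ)/def2-SVP gives -30.2 kcal/mol, 0.9 kcal/mol away, inside the margin; if the 11.5 kcal/mol is left out, the gap comes to 12.4 kcal/mol.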